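The drawn structures come first: `S(c1nc(c[nH]1)-c1ccc(N(C)C)cc1)C[CH2:5][c:6]1nc[nH]c1.[O:2][N:8]1C(=O)c2ccccc2C1=O>>c1cc(ccc1N(C)C)-c1nc([nH]c1)SC[CH:5][c:6]1c[nH]cn1.c12ccccc2C([N:8](C1=O)[OH:2])=O`. C5 is a methylene carbon. It carries H5 and is joined to C6 of the imidazole ring and to the methylene next to sulfur. O2 is the oxygen on N8 of the phthalimide oxyl. On the right, the former H5 sits on O2. C5-H5 breaks and H5-O2 forms.

The reaction is a hydrogen atom transfer to the phthalimide N-oxyl radical.

The forecaster saw the drawings, the bonds that change, the method and the questions, and no number. I take its reasoning now, before I look at anything else.

The forecaster reasoned that the radical at C5 would be delocalised into the ring, much like a benzylic radical. It concluded that C5-H5 should be weaker than an ordinary alkyl bond. It expected the step to be close to thermoneutral. The forecaster thought that polar effects should stabilise the transition state through partial charge transfer to the oxyl. It reasoned that the hydrogen would move between two heavy atoms with some loss of delocalisation at the transition state. It also reasoned that binding between the partners would be partly given up at the saddle point, and that this would raise the barrier somewhat. The forecaster reasoned that a near-thermoneutral transfer should have a central transition state. It expected C5-H5 to be longer there than H5-O2, because carbon has the larger radius.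

I commit to those expectations and turn to the calculation.

Before any energy: the zero is the complex of both partners, in gas-phase free energy (298 K, 1 atm, Grimme's treatment of low modes). The geometries and energies are those of OrbMol v2, a neural network potential. The potential aims to copy ωB97M-V with def2-TZVPD. Each electronic energy carries a correction from a small network taught on related steps at the potential's target DFT level.

Height comes now. The calculation arrives at an activation barrier of 23.0 kcal/mol, and the blind guess of 13.0 kcal/mol for the barrier proved 10.0 kcal/mol too low. The barrier is counted from a single arrangement and conformer of the partners, and a lower one may exist.

For the step as a whole I note a reaction energy that comes to -2.3 kcal/mol from one end of the path to the other, the products lying together as one complex.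

Now I go to the geometry, beginning beside the reacting atoms. On the ring side I find C5-C6 at 1.49 Å at the path's reactant end, C5-C6 measuring 1.45 Å in the transition state and C5-C6 measuring 1.40 Å in the path's last minimum. On the oxyl side I find N8-O2 measuring 1.25 Å at the reactant end of the path, N8-O2 measuring 1.32 Å in the transition state and N8-O2 measuring 1.36 Å at the product end of the path.

The breaking bond comes next, with C5-H5 of length 1.09 Å at the reactant end of the path. Then I read C5-H5 measuring 1.31 Å in the transition state; the guess of 1.31 Å for C5-H5 was right to the printed digit.

The forming bond remains, with H5-O2 of length 1.00 Å at the path's product end. Beside it I set H5-O2 measuring 1.28 Å at the saddle point; the forecast of 1.22 Å for H5-O2 ended up 0.06 Å too short. Not drawn is a hydrogen bond at the end, from the former H5 to a ring nitrogen (four bonds from C5). The thermal terms were taken from the uncorrected potential.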